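Question: for the step `O[C@@]1([C+:7]=[NH:1])C[CH-:6]1>>OC1([C:7]#[N:1])C[CH2:6]1`, in which H1 goes from N1 to C6 within one molecule, how high is the barrier, how long are the two changing bonds at the saddle point, and where between the two sides does the transition state stand?

The forecaster thought at once of an internal proton transfer that would cancel two opposite formal charges. It reasoned that the cationic carbon next to nitrogen should make the bond from nitrogen to hydrogen very acidic. It reasoned also that the anionic ring carbon should be a strong base, and that the short carbon tether would keep this base within reach of the hydrogen. The forecaster pictured a cyclic arrangement of five atoms for the transfer. It thought that the nitrogen would want to straighten toward a linear cyano group, but it judged that the energy released would outweigh this cost. The forecaster concluded that the product should lie far below the reactant. From an acid and a base set side by side, and from so much energy released, it expected an early transition state. The bond from nitrogen to hydrogen should then be only slightly stretched there, and the bond from carbon to hydrogen should still be long. The barrier, the forecaster reasoned, would be small.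

Now the structures as drawn. The reactant `O[C@@]1([C+:7]=[NH:1])C[CH-:6]1` has a three-membered carbon ring. One ring carbon bears the hydroxyl group and C7; C7 carries a formal positive charge and is drawn with a double bond to N1, which bears H1. The neighbouring ring carbon C6 carries a formal negative charge. In the product `OC1([C:7]#[N:1])C[CH2:6]1` both formal charges are gone. N1-H1 breaks and C6-H1 forms, while C7 and N1 are drawn as a cyano group. The reacting atoms H1, N1, C7, the hydroxyl-bearing carbon and C6 make a ring of five atoms at the transition state.

The geometry comes next. The calculation gives N1-H1 at 1.01 Å in the reactant as the data set optimised it, and on the other side C6-H1 at 1.08 Å in the product as the data set optimised it. Between these two pictures, the saddle point shows 1.36 Å for N1-H1 and 1.59 Å for C6-H1 at the transition state.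

How much of each bond is there at that point? A word on the quantities: the bond orders are of Wiberg's kind, in the IAO basis and the charges are IAO charges, at B3LYP-D3(BJ)/def2-SVP on the data set's geometries. The calculation gives an N1-H1 bond order of 0.43 at the transition state and a C6-H1 bond order of 0.47. On each bond's share of its change: N1-H1 has made 50% of its change in bond order, and C6-H1 has made 49% of its change in bond order. For the pair, on average the two forming and breaking bonds stand at 50% of their change in bond order. The bond between C7 and N1 is described by a C7-N1 bond order of 2.36. For the charges, the calculation gives -0.41 e on C6 in the reactant as the data set optimised it and 0.29 e on H1. The saddle point has -0.33 e on C6 at the transition state and 0.20 e on H1.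

The energies remain, and their convention is this: unless something else is named, an energy here is an electronic energy at ωB97X-D3/def2-TZVP in the gas phase, and a barrier is counted from the reactant as the data set optimised it. The data set of Grambow, Pattanaik and Green reports no path followed down from this saddle point; it checked that the motion of the imaginary mode fits the bonds that change; the energies at ωB97X-D3/def2-TZVP are the set's, and the bond orders, the charges and any energy named at B3LYP-D3(BJ)/def2-SVP are ours, on the set's geometries. The data set lists this step in the opposite direction: the side told here as the reactant is the one that it lists as the product, and the barrier told here is counted from the data set's own energies of the saddle point and of that side. The calculation gives a barrier of 51.9 kcal/mol in electronic energy at ωB97X-D3/def2-TZVP in the gas phase (above the reactant as the data set optimised it). For the two sides it gives a reaction energy in electronic energy at ωB97X-D3/def2-TZVP in the gas phase (between the two sides as the data set optimised them) that comes to -81.4 kcal/mol. The back reaction faces a 133.3 kcal/mol reverse barrier in electronic energy at ωB97X-D3/def2-TZVP in the gas phase (above the product as the data set optimised it).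

The verdicts follow, item by item. On the barrier: the blind forecast of 6.0 kcal/mol for the barrier in electronic energy at ωB97X-D3/def2-TZVP in the gas phase (above the reactant as the data set optimised it) lies 45.9 kcal/mol under the calculated value. On the breaking bond: the blind forecast of 1.15 Å for N1-H1 at the transition state is 0.21 Å shorter than the calculated value. On the forming bond: the forecast of 1.65 Å for C6-H1 is 0.06 Å longer than the calculated value and counts as a hit. On the position of the transition state: the blind forecast that the transition state would be early does not hold: the transition state is central.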